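Groups at the reacting atoms, as drawn. The azimine `C/[N:9]=[N+:7](\C)[N-:6]C` is a chain of three nitrogens, N9, N7 and N6, each bearing one methyl group. N9 is the end joined to N7 by a double bond. N7 holds the formal positive charge, and N6, the other end, holds the formal negative charge and is joined to N7 by a single bond. The alkene `C[Se][CH:8]=[CH2:3]` bears a methylseleno group and one hydrogen on C8, and C3 is its methylene end, with two hydrogens. The product drawn from these two is `C[Se][C@H:8]1[N:6](C)[N:7](C)[N:9](C)[CH2:3]1`. As drawn, from left to right, this step is a 1,3-dipolar cycloaddition of an azimine to an alkene.

Two bonds form, each from an end of the nitrogen chain to a carbon of the alkene: N9-C3 and N6-C8. N9-N7 drops to a single bond, and C3-C8 drops to a single bond. New in the product is a saturated five-membered ring of C8, N6, N7, N9 and C3, with no formal charge left on any nitrogen. C8 now bears the methylseleno group, one hydrogen, N6 and C3, and C3 bears two hydrogens, N9 and C8. With four different groups on it, C8 is a stereocentre, and the drawing fixes its configuration.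

Measured from the separated molecules, the two barriers share one level, B3LYP-D3(BJ)/def2-SVP, which also gave geometries and harmonic frequencies; each gas counts as ideal, 1 atm, 298.15 K; in this class two molecules meet at the saddle point. A free energy of activation holds more than the electronic barrier: the changes in zero-point energy and thermal enthalpy, and the entropy change times minus the temperature. The electronic barrier of this step, 19.2 kcal/mol, becomes 33.1 kcal/mol in free energy: the correction amounts to +13.9 kcal/mol. +13.5 kcal/mol is the entropy term by itself: where two molecules moved and turned freely, one unit does so at the saddle point, and the rest has become vibration. +15.4 kcal/mol is the median correction over 198 of the class's steps, and +14.1 kcal/mol to +16.4 kcal/mol holds four in five of them; the step told here lies under that range. The rule to carry over: electronic barrier plus 15.4 kcal/mol gives the barrier in free energy, within 1.3 kcal/mol for at least four in five counted steps. Here: 19.2 kcal/mol plus 15.4 kcal/mol makes 34.6 kcal/mol, against 33.1 kcal/mol computed: 1.5 kcal/mol apart, outside the margin. The transition state computed for this step is the exo one.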